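Let us begin with what the forecaster could see, and what not. It saw the two drawn structures, the list of bonds that change, the level and the medium. It saw no number from the calculation.

On the board we have `C[O:9][C:6](=O)/[C:8](O)=[N:5]/O` going to `C[O:9][N:5](O)[C:8](O)=[C:6]=O`. The methoxy oxygen O9 sits on the ester carbon C6, and C6 is joined to C8, which carries a hydroxyl group and is doubly bonded to N5. In the product O9 sits on N5. So C6-O9 breaks and O9-N5 forms. C8-N5 drops to a single bond, and C6-C8 rises to a double bond. The reacting atoms O9, C6, C8 and N5 close a ring of four atoms at the transition state.

Now the forecaster's line of thought. The forecaster reasoned that the oxygen would have to bridge C6 and N5 in a four-membered arrangement. It reasoned that a strong carbon-oxygen bond would be given up for a weak oxygen-nitrogen bond. The forecaster judged that the product should lie above the reactant, and it inferred that the transition state should sit late on the path. For the geometry, it expected the breaking bond to be stretched beyond an ordinary single bond, while the forming bond was expected to be still long but already developed. The two hydroxyl groups were thought to stay out of the event, so that they should shift the barrier only slightly. For the height it guessed a value of the sort it held to belong to forbidden-type four-centre shifts.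

We turn to the calculated geometry of the four-membered ring. The calculation gives O9-N5 at 1.81 Å and C6-O9 at 1.82 Å at the transition state. For reference, it gives C6-O9 at 1.34 Å at the reactant end of the path, and on the other side O9-N5 at 1.41 Å at the product end of the path.

How far have the two bonds gone? A word on terms: by bond order is meant the Wiberg bond order in the IAO basis, by charge the IAO charge, at B3LYP-D3(BJ)/def2-SVP. The calculation gives an O9-N5 bond order of 0.57 at the transition state and a C6-O9 bond order of 0.41. For the two of them, on average the two forming and breaking bonds stand at 61% of their change in bond order. As for the course of the path, along the path the bonds change in one stage. The carbon and nitrogen backbone at the same point has a C8-N5 bond order of 1.06 at the transition state and a C6-C8 bond order of 1.43.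

Now we need energies, and the convention is this: what follows is electronic energy at ωB97M-V/def2-TZVP on geometries from B3LYP-D3(BJ)/def2-SVP in the gas phase wherever nothing else is named, with each barrier counted from the minimum at the reactant end of the path. The calculation gives a barrier of 94.1 kcal/mol in electronic energy above the minimum at the reactant end of the path at ωB97M-V/def2-TZVP//B3LYP-D3(BJ)/def2-SVP in the gas phase. For the whole step it gives a reaction energy of 75.7 kcal/mol in electronic energy between the minima at the two ends of the path at ωB97M-V/def2-TZVP//B3LYP-D3(BJ)/def2-SVP in the gas phase.

We go through the guesses one at a time. On the position of the saddle point: the blind forecast that the transition state would be late holds: the transition state is late. On the forming bond: the blind forecast of 1.85 Å for O9-N5 at the transition state came out 0.04 Å too long, which counts as a hit. On the breaking bond: the forecast of 2.00 Å for C6-O9 came out 0.18 Å too long. On the height: the blind forecast of 55.0 kcal/mol for the barrier in electronic energy above the minimum at the reactant end of the path at ωB97M-V/def2-TZVP//B3LYP-D3(BJ)/def2-SVP in the gas phase came out 39.1 kcal/mol too low.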